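A: Here is the step as drawn: `C[SiH:2](C)[C@H:5]1[CH:1]=[CH:9][CH:8]=[C:7]1c1ccoc1>>C[SiH:2](C)[C@@H:1]1[CH:5]=[C:7](c2ccoc2)[CH:8]=[CH:9]1`. The forecaster thought that the silyl group should move with ease.

B: What does the drawing itself give?

A: The carbon ring has five atoms on both sides of the arrow. Si2 starts on C5 and ends on C1, and C1 is a neighbour of C5 in that ring. The Si2-C5 bond breaks and the Si2-C1 bond forms. C5-C7 rises to a double bond, and C9-C8 rises to a double bond. C1-C9 drops to a single bond, and C8-C7 drops to a single bond. The furan ring stays attached to C7, and the two methyl groups and the hydrogen stay on Si2. The step drawn here, read from left to right, is a [1,5]-sigmatropic shift of a silyl group around a cyclopentadiene ring.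

B: How did the forecaster get from there to a transition state?

A: It reasoned that a large, polarizable silicon with long, weak bonds to carbon would bridge two carbons easily. The forecaster pictured a bridged saddle point with silicon roughly equidistant from C1 and C5.

B: And the furan ring?

A: The forecaster judged that the remote furan ring should hardly distort the transition state.

B: Which guesses did that lead to?

A: The forecaster concluded that two nearly equal partial bonds would make the transition state central. It expected both partial bonds to be stretched beyond a normal single bond between silicon and carbon, with the forming one slightly longer than the breaking one. The forecaster guessed the height of the barrier on the assumption of an unassisted step.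

B: Then to the calculation. How high is the climb?

A: Barriers are counted from the reactant at its lowest located minimum; unless something else is named they are given in electronic energy, in the gas phase, at ωB97M-V/def2-TZVP//B3LYP-D3(BJ)/def2-SVP. The calculation gives a barrier of 14.5 kcal/mol in electronic energy above the reactant at its lowest located minimum at ωB97M-V/def2-TZVP//B3LYP-D3(BJ)/def2-SVP in the gas phase. The blind forecast of 24.0 kcal/mol for the barrier in electronic energy above the reactant at its lowest located minimum at ωB97M-V/def2-TZVP//B3LYP-D3(BJ)/def2-SVP in the gas phase was 9.5 kcal/mol too high.

B: And the two sides of the arrow against each other?

A: Between them stands a reaction energy of 1.1 kcal/mol in electronic energy between the separate, relaxed molecules of the two sides at ωB97M-V/def2-TZVP//B3LYP-D3(BJ)/def2-SVP in the gas phase.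

B: Now the partial bonds. Start with the one that breaks.

A: The path opens with Si2-C5 at 1.94 Å at the reactant end of the path, and the optimised transition state has Si2-C5 at 2.19 Å at the transition state. The forecast of 2.30 Å for Si2-C5 was 0.11 Å too long, which counts as a hit.

B: The forming one?

A: The path closes with Si2-C1 at 1.93 Å at the product end of the path, and the optimised transition state has Si2-C1 at 2.17 Å at the transition state. The forecast of 2.32 Å for Si2-C1 was 0.15 Å too long, which counts as a hit. Side by side, Si2-C1 at the transition state, 2.17 Å, and Si2-C5, 2.19 Å, are about the same.

B: What do the bond orders in the ring add?

A: The charges are IAO charges and the bond orders are of Wiberg's kind, in the IAO basis, at B3LYP-D3(BJ)/def2-SVP. Around the ring stand a C5-C7 bond order of 1.31 at the transition state and a C9-C8 bond order of 1.48. Beside them stand a C1-C9 bond order of 1.32 and a C8-C7 bond order of 1.37.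

B: And the charges on the three atoms at the centre of the step?

A: For silicon the pair is 0.97 e on Si2 at the reactant end of the path and 1.00 e on Si2 at the transition state. The carbon it leaves has -0.36 e on C5 at the reactant end of the path and then -0.25 e on C5 at the transition state. The carbon it reaches has -0.16 e on C1 at the reactant end of the path and then -0.25 e on C1 at the transition state.

B: How far have the two silicon bonds come?

A: The calculation has an Si2-C1 bond order of 0.41 and an Si2-C5 bond order of 0.38. Si2-C1 stands at 51% of its change in bond order, and Si2-C5 stands at 52% of its change in bond order. The two forming and breaking bonds have made 51% of their change in bond order on average. At the transition state, Si2-C5 and Si2-C1 are about equally far along, and the path has a single stage.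

B: Where does that leave the saddle point?

A: The blind forecast that the transition state would be central holds: the saddle point is central.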